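How high is the barrier of this step, and how much does that number depend on the level of theory?

Let us begin with the ring of atoms in which the bonds change, and for that we need the step as drawn: `CCC(=O)/[CH:9]=[CH:6]/[CH2:3][O:1][C:7](C(Cl)(Cl)Cl)=[NH:4]>>CCC(=O)[C@@H:9]([CH:6]=[CH2:3])[NH:4][C:7](C(Cl)(Cl)Cl)=[O:1]`. Walk round the labels and you meet O1, C3, C6, C9, N4 and C7, and then O1 again. At the saddle point these reacting atoms form a ring of six atoms, and its shape is a chair.

Now read the changes off the two sides of the arrow. The new bond N4-C9 forms, and O1-C3 breaks. Within the ring, C7-O1 rises to a double bond and N4-C7 drops to a single bond. Likewise, C3-C6 rises to a double bond and C6-C9 drops to a single bond. The trichloromethyl group stays on C7, and the carbonyl group with its ethyl chain stays on C9. The step drawn here, read from left to right, is a [3,3]-sigmatropic rearrangement of an allylic imidate to an amide (the Overman type).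

The saddle point and the minima on both sides were optimised at B3LYP-D3(BJ)/def2-SVP in the gas phase. Every other level here is a single point on those structures. That leaves three questions. What barrier does the geometry's own level give? What do the other levels give? And in which direction, and how far, does each of them lie from the first number?

Unless something else is named, an energy here is an electronic energy at B3LYP-D3(BJ)/def2-SVP in the gas phase and a barrier is counted from the reactant at its lowest located minimum. For this step the calculation arrives at a 32.4 kcal/mol barrier above the reactant at its lowest located minimum, in electronic energy at B3LYP-D3(BJ)/def2-SVP in the gas phase. Bringing in a second basis set gives a 31.3 kcal/mol barrier above the reactant at its lowest located minimum, in electronic energy at B3LYP-D3(BJ)/def2-TZVP//B3LYP-D3(BJ)/def2-SVP in the gas phase. Changing the functional on that basis set gives a 35.5 kcal/mol barrier above the reactant at its lowest located minimum, in electronic energy at PBE0-D3(BJ)/def2-TZVP//B3LYP-D3(BJ)/def2-SVP in the gas phase. The next functional in line comes with a 40.3 kcal/mol barrier above the reactant at its lowest located minimum, in electronic energy at M06-2X/6-31G(d)//B3LYP-D3(BJ)/def2-SVP in the gas phase. The last level in the series gives a 39.8 kcal/mol barrier above the reactant at its lowest located minimum, in electronic energy at ωB97X-D/def2-SVP//B3LYP-D3(BJ)/def2-SVP in the gas phase.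

Now the reaction energies, in the same order of levels. The step starts from a -17.0 kcal/mol reaction energy between the reactant and the product, each at its lowest located minimum, in electronic energy at B3LYP-D3(BJ)/def2-SVP in the gas phase. Next come a -15.6 kcal/mol reaction energy between the reactant and the product, each at its lowest located minimum, in electronic energy at B3LYP-D3(BJ)/def2-TZVP//B3LYP-D3(BJ)/def2-SVP in the gas phase and a -16.1 kcal/mol reaction energy between the reactant and the product, each at its lowest located minimum, in electronic energy at PBE0-D3(BJ)/def2-TZVP//B3LYP-D3(BJ)/def2-SVP in the gas phase. The series closes with a -14.1 kcal/mol reaction energy between the reactant and the product, each at its lowest located minimum, in electronic energy at M06-2X/6-31G(d)//B3LYP-D3(BJ)/def2-SVP in the gas phase and a -18.3 kcal/mol reaction energy between the reactant and the product, each at its lowest located minimum, in electronic energy at ωB97X-D/def2-SVP//B3LYP-D3(BJ)/def2-SVP in the gas phase.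

That brings us back to your question: how far does each barrier lie from the one at the geometry's own level? Taking the levels with another functional in the order above, from B3LYP-D3(BJ)/def2-SVP to PBE0-D3(BJ)/def2-TZVP//B3LYP-D3(BJ)/def2-SVP the barrier, counted from the reactant at its lowest located minimum, rises by 3.1 kcal/mol; both barriers are in electronic energy in the gas phase. For the next of them, from B3LYP-D3(BJ)/def2-SVP to M06-2X/6-31G(d)//B3LYP-D3(BJ)/def2-SVP the barrier, counted from the reactant at its lowest located minimum, rises by 7.9 kcal/mol; both barriers are in electronic energy in the gas phase. And for the last, from B3LYP-D3(BJ)/def2-SVP to ωB97X-D/def2-SVP//B3LYP-D3(BJ)/def2-SVP the barrier, counted from the reactant at its lowest located minimum, rises by 7.4 kcal/mol; both barriers are in electronic energy in the gas phase.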